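The question is which bonds change in `C1CC1[C@@H:7]([C:6]#[CH:8])[O:2][CH:5]=[CH2:3]>>C1CC1[CH:7]=[C:6]=[CH:8][CH2:3][CH:5]=[O:2]` and what barrier belongs to this step. In the reactant, C7 bears one hydrogen, a cyclopropyl ring, the ethynyl group C6-C8 and the oxygen O2. O2 joins C7 to a vinyl group, whose inner carbon C5 bears one hydrogen and whose outer carbon C3 is a methylene end. The alkyne end C8 bears one hydrogen. C7 is a stereocentre as drawn. The step drawn here, read from left to right, is a propargyl Claisen-type [3,3]-sigmatropic rearrangement to an allene.

The reacting atoms run in a chain of six: C3, C5, O2, C7, C6, C8. The two ends of that chain are the atoms that become bonded: the new bond C3-C8 forms between the methylene end and the alkyne end. The bond O2-C7 breaks, and this parts the oxygen from the carbon that bears the cyclopropyl ring. C5-O2 rises to a double bond. C3-C5 drops to a single bond. C7-C6 rises to a double bond. The triple bond C6-C8 becomes a double bond. At the saddle point the reacting atoms form a ring of six atoms. The cyclopropyl ring stays on C7, and none of its bonds stands among those that change.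

What is new in `[O:2]=[CH:5][CH2:3][CH:8]=[C:6]=[CH:7]C1CC1` is an aldehyde at C5 and an allene across C7, C6 and C8. C7 now bears the cyclopropyl ring and its hydrogen, and C3 is a methylene linking C8 to the aldehyde carbon.

Barriers from the reactant at its lowest located minimum, in electronic energy, in the gas phase, on geometries optimised at B3LYP-D3(BJ)/def2-SVP. From M06-2X/def2-TZVP to ωB97M-V/def2-TZVP this step's barrier goes from 30.7 kcal/mol to 30.0 kcal/mol: by -0.7 kcal/mol. Of its class 112 steps are computed alike: for them that move has a median of -1.2 kcal/mol, and eight of ten lie between -1.8 kcal/mol and -0.9 kcal/mol: this step lies over the upper end of that span. The barrier at M06-2X/def2-TZVP with the class's median added came within 0.6 kcal/mol of the barrier at ωB97M-V/def2-TZVP in eight of ten or more of these steps: allow for as much on a next step of the class. Tried on this step: 29.5 kcal/mol expected, 30.0 kcal/mol found at ωB97M-V/def2-TZVP: off by 0.5 kcal/mol, inside the allowance.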